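`C[C:1](=[C:6](N)[C:7]1(N)C[CH2:4]1)[CH3:5]`

The bonds to make and break, C4-H5 on the one side and C5-H5 and C7-C4 on the other, have their carbon atoms labelled in `C[C:1](=[C:6](N)[C:7]1(N)C[CH2:4]1)[CH3:5]>>C[C:1](/[C:6](N)=[C:7](/N)C[CH3:4])=[CH2:5]`. What changes in this step is this: a carbon-hydrogen bond forms, a carbon-carbon bond breaks, a carbon-hydrogen bond breaks, two carbon-carbon single bonds become double bonds and a carbon-carbon double bond becomes a single bond; the class of this step holds steps that start from one molecule, taken from two public data sets and computed anew, that share one pattern of such changes with it. Membership goes by the changing bonds and by which of them share an atom, not by what else the molecule bears; the largest member has 9 non-hydrogen atoms. The reactant is a cyclopropane with an amino group and an alkenyl group on the same ring carbon, C7. The three-membered ring is made up of C7, the methylene carbon C4 and one unlabelled methylene carbon. Outside the ring, C7 is bonded to C6, which bears a second amino group and is double-bonded to C1. C1 carries two methyl groups, and one of them is C5, the carbon that holds H5 in the reactant. In the step, C5-H5 breaks and C4-H5 forms, which carries H5 from C5 across to C4, and C7-C4 breaks, which opens the three-membered ring. C5-C1 rises to a double bond, C6-C1 drops to a single bond and C7-C6 rises to a double bond. At the saddle point the reacting atoms H5, C5, C1, C6, C7 and C4 form a ring of six atoms. The product is an open-chain diene in which C5 is a terminal methylene, C6 and C7 each bear an amino group on the new C7-C6 double bond, and C4 is the methyl end of an ethyl group on C7. Barriers from the minimum at the reactant end of the path, in electronic energy, in the gas phase, on geometries optimised at B3LYP-D3(BJ)/def2-SVP. From B3LYP-D3(BJ)/def2-SVP to ωB97M-V/def2-TZVP this step's barrier goes from 36.3 kcal/mol to 46.8 kcal/mol: by +10.5 kcal/mol. Eight of ten of the 31 steps of its class computed alike show a move between +4.9 kcal/mol and +10.2 kcal/mol, with a median of +7.6 kcal/mol: this step lies over the upper end of that span. What carries over to a next step computed alike is the barrier at B3LYP-D3(BJ)/def2-SVP plus the class's median, with an allowance of 2.7 kcal/mol, as an estimate of the barrier at ωB97M-V/def2-TZVP: it held in eight of ten or more of these steps. This step's own barriers, 36.3 kcal/mol at B3LYP-D3(BJ)/def2-SVP and 46.8 kcal/mol at ωB97M-V/def2-TZVP, differ by 10.5 kcal/mol; adding the median gives 43.9 kcal/mol and leaves 2.9 kcal/mol: outside the allowance. This step is itself among the 31 steps counted.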